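Student: How high is the barrier of this step, and what do I carry from it to a further reaction of its kind?

Tutor: Start with the drawing, and with what sits on the reacting atoms: `O=[N+]([O-])c1cccc([C:2]#[N+:1][N-:9][CH:7]=[CH2:4])c1>>O=[N+]([O-])c1cccc([C:2]2=[N:1][N:9]=[CH:7][CH2:4]2)c1`. The step drawn here, read from left to right, is a 1,5-electrocyclisation of an N-vinyl nitrile imine.

Take the left side. C2 carries a phenyl ring, and that ring bears a nitro group in the meta position relative to C2. C2 has no hydrogen and is joined to N1 by a triple bond. N1 carries a formal plus charge, and its neighbour N9 carries a formal minus charge. N9 has no hydrogen and is joined to C7 by a single bond. C7 bears one hydrogen and a double bond to C4, and C4 is the methylene end of the vinyl group, with two hydrogens. Read along the chain from the phenyl ring, the atoms run C2, N1, N9, C7, C4, with a phenyl ring at one end and a bare methylene at the other.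

Now the bonds. The one bond that forms is C2-C4, and it joins the two ends of that chain. The triple bond C2-N1 is drawn as a double bond on the right. C7-C4 drops to a single bond, and N9-C7 rises to a double bond. No bond breaks, and no hydrogen changes its atom. The phenyl ring and its nitro group are drawn alike on both sides, formal charges of the nitro group included.

What is new on the right is a five-membered ring holding two adjacent nitrogens, with no formal charge on any ring atom. C4 is now a ring methylene, bonded to both C2 and C7.

Counted from the reactant at its lowest located minimum; in this class one molecule passes through the saddle point; all at B3LYP-D3(BJ)/def2-SVP, geometries and harmonic frequencies too, as an ideal gas at 298.15 K and 1 atm. From electronic to Gibbs free energy a barrier adds three changes: zero-point energy, thermal enthalpy, and entropy times minus the temperature. In electronic energy 17.7 kcal/mol, in free energy 18.4 kcal/mol: this reaction's correction comes to +0.7 kcal/mol. By itself the entropy term is +2.1 kcal/mol: on one molecule's way to the saddle point, translation and nearly all rotation stay as they were. Over 99 counted reactions of the class: a median of +0.7 kcal/mol, -0.1 kcal/mol to +1.2 kcal/mol for four in five; here it lies inside that range. For a further reaction of the class: its electronic barrier plus 0.7 kcal/mol, margin 0.8 kcal/mol: enough in at least four of five counted reactions. Here: 17.7 kcal/mol plus 0.7 kcal/mol makes 18.4 kcal/mol, against 18.4 kcal/mol computed: 0.0 kcal/mol apart, inside the margin.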